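Start with the two partners as drawn. `C/[CH:4]=[N+:5](/C)[O-:8]` has a methyl group and a hydrogen on C4 and a second methyl group on N5. N5 carries the formal positive charge, and O8, bonded to it, carries the formal negative one. `N#C/[CH:1]=[CH:9]\C#N` has one cyano group and one hydrogen on each alkene carbon, C1 and C9, and the two cyano groups are drawn cis.

The change as drawn for one of the paths is `C/[CH:4]=[N+:5](/C)[O-:8].N#C/[CH:1]=[CH:9]\C#N>>C[C@@H:4]1[N:5](C)[O:8][C@H:9](C#N)[C@@H:1]1C#N`. Two bonds form, C4-C1 and O8-C9. C4-N5 drops to a single bond, and so does C1-C9. A five-membered ring closes, running through C4, N5, O8, C9 and C1. C4 ends up with its methyl group, its hydrogen, N5 and C1. O8 ends up bonded to N5 and C9, and neither O8 nor N5 carries a formal charge any more. C1 and C9 each become ring carbons with a cyano group.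

Both paths make these same bonds. The fork lies in the name, with the cyano group as the reference group: one path is exo and gives `C[C@H:4]1[C@@H:1](C#N)[C@@H:9](C#N)[O:8][N:5]1C`, and the other is endo and gives `C[C@@H:4]1[C@@H:1](C#N)[C@@H:9](C#N)[O:8][N:5]1C`. The two products differ in the configuration at C4 and nowhere else.

From the drawings alone, the forecaster reasoned that the endo path could gain a little from overlap with the cyano pi systems. It thought that this overlap would be weak with such slim linear groups. The forecaster argued that endo would also bring the negative ends of both cyano groups close to the N5 methyl and the nitrogen-oxygen part of the dipole. It judged that this contact would carry a penalty in electrostatics and in sheer room. On the exo path it expected a small cost from cyano groups lying cis to the C4 methyl. The forecaster expected that the exo path would have the lower barrier, and it guessed a size for the gap between the two.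

Unless the sentence names something else, read every energy as electronic energy at ωB97M-V/def2-TZVP on geometries from B3LYP-D3(BJ)/def2-SVP in the gas phase and every barrier as measured from the separated molecules. The blind forecast that the exo path would have the lower barrier does not hold: the barrier in electronic energy above the separated molecules at ωB97M-V/def2-TZVP//B3LYP-D3(BJ)/def2-SVP in the gas phase on the endo path, 6.6 kcal/mol, is lower than that on the exo path, 8.4 kcal/mol. As for the size of that gap, the blind forecast of 1.3 kcal/mol for the gap by which the exo path would lie below the other, both barriers taken in electronic energy above the separated molecules at ωB97M-V/def2-TZVP//B3LYP-D3(BJ)/def2-SVP in the gas phase, came out 3.1 kcal/mol too large.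

Both paths start from the same pair of molecules. Side by side, the barrier in electronic energy above the separated molecules at ωB97M-V/def2-TZVP//B3LYP-D3(BJ)/def2-SVP in the gas phase of the endo path lies 1.8 kcal/mol below that of the exo path. The endo path is favoured over the exo path, of the paths computed.

A chemist then wants to know what the two transition states look like. One definition comes ahead of that: by bond order is meant the Wiberg bond order in the IAO basis, by charge the IAO charge, at B3LYP-D3(BJ)/def2-SVP. Where on the path does each transition state stand? The transition state is central in both paths. How do the two paths compare in the progress of the new bonds and in the charges on the reacting atoms? The two paths are about the same in the share of its change in bond order that C4-C1 has made, the share of its change in bond order that O8-C9 has made, the charge on C4, the charge on O8, the charge on C1 and the charge on C9, all at the transition state.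

Now the other end of each path, the two ring products drawn above. The reaction energy in electronic energy between the separate, relaxed molecules of the two sides at ωB97M-V/def2-TZVP//B3LYP-D3(BJ)/def2-SVP in the gas phase on the exo path, -29.2 kcal/mol, and that on the endo path, -28.8 kcal/mol, are about the same.

One more pair of barriers comes from the calculations that produced the geometries. The barrier in electronic energy above the separated molecules at B3LYP-D3(BJ)/def2-SVP in the gas phase on the endo path, 1.8 kcal/mol, is lower than that on the exo path, 3.8 kcal/mol.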